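The trimethylsilyl member: `C[Si](C)(C)[N:2]=[N+:1]=[N-:5].C/[CH:7]=[CH:8]/C=O>>C[Si](C)(C)[N:2]1[N:1]=[N:5][C@H:8](C=O)[C@H:7]1C`

The 4-cyanophenyl member: `N#Cc1ccc([N:2]=[N+:1]=[N-:5])cc1.C/[CH:7]=[CH:8]/C=O>>C[C@@H:7]1[N:2](c2ccc(C#N)cc2)[N:1]=[N:5][C@H:8]1C=O`

Taken from left to right as drawn, the one reaction is a 1,3-dipolar cycloaddition of an azide to an alkene and so is the other.

Both the trimethylsilyl member and the 4-cyanophenyl member start from the same unsaturated aldehyde: C7 carries a methyl group, C8 carries the formyl group, and a double bond joins C7 and C8. Beside it, on the left of each arrow, stands an azide, a chain of three nitrogens in the order N2, N1, N5, drawn with two double bonds along it, a formal plus charge on N1 and a formal minus charge on N5. On the right of each arrow stands one molecule, built around a five-membered ring of N2, N1, N5, C8 and C7, and it carries no formal charges.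

Two bonds form, the same two in both reactions: N2-C7 and N5-C8. C7-C8 drops to a single bond, and N2-N1 drops to a single bond. No bond breaks as drawn.

The one group that changes stands on N2. In the trimethylsilyl member, N2 is bonded to a silicon atom with three methyl groups on it. In the 4-cyanophenyl member, N2 is bonded to a carbon of a benzene ring, and the cyano group stands further off, on the ring carbon opposite. On the left, the group sits on the end nitrogen of the azide. On the right, it sits on the ring nitrogen N2, which holds the new bond to C7.

Either member's reaction energy is a difference between the separate, relaxed molecules of the two sides: right-hand side less left-hand side; neither the level nor the medium changes: each number is a reaction energy at B3LYP-D3(BJ)/def2-SVP in the gas phase; the structures of reactants and products were optimised once, at B3LYP-D3(BJ)/def2-SVP, and their harmonic frequencies come from that level too; a difference of 1.0 kcal/mol or less is too close to call; above that, the lower reaction energy is the more negative or less positive one; free energy is meant at 298.15 K, with each molecule as an ideal gas at 1 atm; two molecules end as one in both reactions: translation and rotation are given up for vibration, a loss of entropy that the free energy counts and the electronic energy does not.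

For the reaction energy in electronic energy the calculation returns -17.3 kcal/mol for the trimethylsilyl member and -24.0 kcal/mol for the 4-cyanophenyl member: a difference of 6.7 kcal/mol, and the 4-cyanophenyl member lies lower.

In free energy the trimethylsilyl member shows a reaction energy of 0.1 kcal/mol, the 4-cyanophenyl member one of -6.9 kcal/mol; the difference comes to 7.0 kcal/mol, and the lower value belongs to the 4-cyanophenyl member.

The difference, the 4-cyanophenyl member's reaction energy less the trimethylsilyl member's, is what a formal exchange would cost or give: the 4-cyanophenyl member's reaction forwards together with the trimethylsilyl member's backwards.

The shifts from electronic energy to free energy are +17.4 kcal/mol (the trimethylsilyl member) and +17.1 kcal/mol (the 4-cyanophenyl member); the difference reads -6.7 kcal/mol in electronic energy and -7.0 kcal/mol in free energy and so changes by 0.3 kcal/mol.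

The count for this class covers 490 pairs built from 505 reactions: a pair's difference changes by a median of 0.4 kcal/mol, against 17.6 kcal/mol for a reaction energy alone, both as sizes; in eight pairs out of ten the change is 0.7 kcal/mol or less; of 350 pairs with a lower member in electronic energy, that member is still the lower in free energy in 320, the other one in 1, and the call is too close in 29; this pair is part of that count.

For a pair of the class that was not counted, no correction is applied: the difference in electronic energy is taken over in free energy, and eight times out of ten that misses by 0.7 kcal/mol or less; the ranking is kept in 320 of 350 ranked pairs; one reaction energy alone shifts by 17.6 kcal/mol in the median, at least double the 0.4 kcal/mol of a difference; whether the harmonic treatment is right in itself, these counts do not say.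

The rule, applied to this pair, misses by 0.3 kcal/mol, within the 0.7 kcal/mol allowed; in electronic energy as in free energy, the lower reaction energy belongs to the 4-cyanophenyl member.

How often such an estimate holds was counted on some computed cases of the class; for further cases it may hold less often.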